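Let us put both partners on the board and read them as drawn. The first is `C=C/[CH:3]=[N+:9](/C)[O-:8]`. C3 carries a vinyl group on one side and is doubly bonded to N9 on the other. N9 bears a methyl group and a formal positive charge, and O8 sits on N9 with a formal negative charge. The second partner is `N#CC[CH:4]=[CH2:7]`. Here C4 and C7 are the two carbons of a terminal double bond. C7 is the methylene end, and C4 carries a methylene group that leads on to the cyano group.

Now the product, `C=C[C@@H:3]1[N:9](C)[O:8][CH2:7][C@@H:4]1CC#N`. It holds a ring of five atoms as drawn, made up of C3, N9, O8, C7 and C4. Two bonds are new. C3-C4 forms, and O8-C7 forms. In the drawing C3-N9 drops to a single bond, and C4-C7 drops to a single bond as well. The vinyl group stays on C3, the methyl group stays on N9, and the cyanomethyl arm stays on C4. The formal charges on N9 and O8 are gone in the product. At the transition state the reacting atoms form a ring of five atoms, and the arrangement is exo.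

What do we want to know? Where do the atoms of the two new bonds stand at the reactant end of the path, and where at the product end? Where along the path does the transition state lie? How high is the barrier? And do the carbon-carbon bond and the carbon-oxygen bond change one after the other, or as a pair?

We need two conventions on the board. For the bonds, by bond order is meant the Wiberg bond order in the IAO basis, by charge the IAO charge. For the energies, energies are given in electronic energy at B3LYP-D3(BJ)/def2-SVP in the gas phase, unless something else is named, and a barrier is counted from the complex of the two partners.

We start at the reactant end and look at the two gaps that have to close, the one from C3 to C4 and the one from O8 to C7. In the calculation, 2% into the stretch of the path in which the bonds change, the electronic energy at B3LYP-D3(BJ)/def2-SVP in the gas phase stands at 7.5 kcal/mol above the complex of the two partners; C3-C4 is 2.85 Å long (bond order 0.04), O8-C7 is 2.51 Å long (0.07).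

Next we look for the top of the path. As for its place, the transition state lies at 55% of the stretch of the path in which the bonds change. The height of that top comes out as a barrier of 21.3 kcal/mol in electronic energy above the complex of the two partners at B3LYP-D3(BJ)/def2-SVP in the gas phase. On the same geometries, the second level has a barrier of 23.0 kcal/mol in electronic energy above the complex of the two partners at ωB97M-V/def2-TZVP//B3LYP-D3(BJ)/def2-SVP in the gas phase.

Now we walk on to the product end and look at the same two contacts again, which are by now members of the closed ring. There, 100% into the stretch of the path in which the bonds change, the electronic energy at B3LYP-D3(BJ)/def2-SVP in the gas phase stands at 6.3 kcal/mol below the complex of the two partners; C3-C4 is 1.68 Å long (bond order 0.89), O8-C7 is 1.52 Å long (0.91).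

That leaves the question of sequence for the two new bonds. The computed bond orders settle it: along the path O8-C7 and C3-C4 change together.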